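The azide `N#CC[N:2]=[N+:6]=[N-:7]` carries a cyanomethyl group on N2, the nitrogen at one end of its chain of three nitrogen atoms; N6 is the central atom with the formal positive charge, and N7 is the free end with the formal negative charge. The alkene `[CH2:4]=[CH:9]NC(C)=O` has an unsubstituted methylene end, C4, and an inner carbon, C9, which bears the nitrogen of an acetamide group. With labels the reaction is `N#CC[N:2]=[N+:6]=[N-:7].CC(=O)N[CH:9]=[CH2:4]>>CC(=O)N[C@H:9]1[N:7]=[N:6][N:2](CC#N)[CH2:4]1`. The product `CC(=O)N[C@@H:9]1[CH2:4][N:2](CC#N)[N:6]=[N:7]1` is a five-membered ring made of the three nitrogen atoms and the two alkene carbons. Two new bonds are needed to close it: N2-C4 forms between the substituted nitrogen and the methylene carbon, and N7-C9 forms between the terminal nitrogen and the carbon that holds the amide nitrogen. As drawn, C4-C9 drops to a single bond and N2-N6 drops to a single bond, while a double bond remains between N6 and N7, and the formal charges vanish. The acetamide group and the cyanomethyl group end up on ring atoms that are separated by C4.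

Several things are open. How high is the climb? Where on the path does the transition state lie? How long are the two new bonds there, and has one of them come further than the other? Does the ring close in a single passage, or is there a stop on the way?

Two conventions are needed for what comes next. For the energies, what follows is electronic energy at B3LYP-D3(BJ)/def2-SVP in the gas phase wherever nothing else is named, with each barrier counted from the complex of the two partners. For the bonding, the charges are IAO charges and the bond orders are of Wiberg's kind, in the IAO basis.

The place to look at is the top of the profile, where the reacting atoms form a ring of five atoms and the two contacts between nitrogen and carbon can be set side by side: at 44% of the stretch of the path in which the bonds change the electronic energy at B3LYP-D3(BJ)/def2-SVP in the gas phase is 22.4 kcal/mol above the complex of the two partners, with N2-C4 at 2.07 Å (bond order 0.38), N7-C9 at 2.21 Å (0.33). On the location of the saddle point, judged by how far the bond changes have come, the transition state is early. For the two contacts, N2-C4 and N7-C9 are about equally far along at the transition state. The height of this point is the barrier of the step, and the calculation gives a barrier in electronic energy above the complex of the two partners at B3LYP-D3(BJ)/def2-SVP in the gas phase that comes to 22.4 kcal/mol. A single-point energy on the same geometries yields a barrier in electronic energy above the complex of the two partners at ωB97M-V/def2-TZVP//B3LYP-D3(BJ)/def2-SVP in the gas phase that comes to 26.2 kcal/mol.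

Whether anything interrupts the way from here to the product is the remaining question about the profile, and the path runs in one stage. What is left to inspect is the product end, where the lengths of the two ring bonds and the energy relative to the starting complex are of interest: at 96% of the stretch of the path in which the bonds change the electronic energy at B3LYP-D3(BJ)/def2-SVP in the gas phase is 8.5 kcal/mol below the complex of the two partners, with N2-C4 at 1.54 Å (bond order 0.93), N7-C9 at 1.66 Å (0.86).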